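The bonds to be made can be read from the labels of `CC(=O)[C:4]#[N+:2][O-:5].C/[CH:3]=[N:8]/C>>CC(=O)[C:4]1=[N:2][O:5][C@H:3](C)[N:8]1C`: C4-N8 and O5-C3.

As drawn, from left to right, this step is a 1,3-dipolar cycloaddition of a nitrile oxide to an imine.

What are the two molecules on the left? One is the nitrile oxide: C4 carries an acetyl group and is drawn triple-bonded to N2, N2 carries a formal positive charge, and O5, bonded to N2, carries a formal negative charge. The other is the imine: C3 carries a methyl group and a hydrogen and is drawn double-bonded to N8, which carries a methyl group of its own.

What stands on the right? One molecule, a ring of five atoms running C4, N2, O5, C3, N8 and back to C4, with no formal charges drawn.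

Which bonds are gone? No pair of labelled atoms comes apart. N8-C3 drops to a single bond. C4-N2 is drawn double in the ring and triple on the left.

What sits at the reacting atoms in the ring? C3 bears O5, N8, a methyl group and a hydrogen, four different partners, and is drawn as a stereocentre. N8 bears three carbons: C3, C4 and its methyl group. C4 bears N8, N2 and the acetyl group.

Each reaction energy is taken between the separate, relaxed molecules of the two sides; the energies are electronic, in the gas phase; the two levels differ in how the energy is computed, not in the structures: the geometries are those of B3LYP-D3(BJ)/def2-SVP.

This step's reaction energy reads -46.8 kcal/mol at M06-2X/def2-TZVP and -49.0 kcal/mol at ωB97M-V/def2-TZVP; the shift is -2.2 kcal/mol.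

Among the 74 steps counted for this class, the median shift is -2.8 kcal/mol, with eight of ten between -3.5 kcal/mol and -1.8 kcal/mol; among those counted, this step lies inside that span.

With a further step of this class in hand, the reaction energy at ωB97M-V/def2-TZVP is estimated as the one at M06-2X/def2-TZVP less 2.8 kcal/mol, with a margin of 1.0 kcal/mol (how far that span reaches from its median); the margin tells how well the one level can stand in for the other in this class, not how accurate either is.

Applied to this step, the rule turns -46.8 kcal/mol into -49.6 kcal/mol (less 2.8 kcal/mol); the value computed at ωB97M-V/def2-TZVP is -49.0 kcal/mol, a gap of 0.6 kcal/mol, inside the margin.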